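Notes on `Fc1ccc([C:6]#[N+:5][O-:8])cc1.FC(F)(F)[C:4]#[C:2]C(F)(F)F>>Fc1ccc(-[c:6]2[n:5][o:8][c:2](C(F)(F)F)[c:4]2C(F)(F)F)cc1`. The forecaster's first thought on seeing these two molecules was that C6 and O8 would be the ends of a dipole and would add across the C4-C2 triple bond.

The step drawn here, read from left to right, is a 1,3-dipolar cycloaddition of a nitrile oxide to an alkyne.

Partner A is `[O-:8][N+:5]#[C:6]c1ccc(F)cc1`, which bears N5, C6 and O8, and partner B is `FC(F)(F)[C:4]#[C:2]C(F)(F)F`, which bears C2 and C4.

Reading the drawing first. C6 carries the aryl ring, with the ring fluorine opposite C6, and C6 is triple-bonded to N5. N5 has the formal positive charge and is joined to O8, which has the formal negative charge. On the other molecule, C4 and C2 are joined by the triple bond and each carries one trifluoromethyl group. Two bonds form, C6-C4 and O8-C2. In the drawn product, the new five-membered ring holds one nitrogen, one oxygen and three carbons, and the two trifluoromethyl groups end up on neighbouring ring carbons.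

Now the forecaster's reasoning, from the structures alone. The forecaster judged the carbon end of the dipole to be the more polarizable terminus and mistook it for the more nucleophilic one, which in a nitrile oxide is the oxygen. It judged the oxygen end to be the harder one. It reasoned that the two trifluoromethyl groups would leave the alkyne strongly electron poor, so donation from the dipole into the alkyne should be the main orbital interaction. On the mistaken premise that carbon is the nucleophilic end, that donation should favour the carbon-carbon bond, so the forecaster expected C6-C4 to be noticeably shorter than O8-C2 at the transition state. The forecaster thought that closing the ring would release a great deal of energy, so the transition state should lie early, with long forming bonds. The forecaster reasoned that the lowered acceptor orbital would ease the barrier and that the bending of the alkyne would add to it.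

Now the calculation. How long are the two new contacts at the saddle point? The optimised structure has a C6-C4 distance of 2.31 Å at the transition state.

The forecast of 2.20 Å for C6-C4 proved 0.11 Å too short, which counts as a hit.

The other contact comes out at an O8-C2 distance of 2.18 Å.

The forecast of 2.42 Å for O8-C2 proved 0.24 Å too long. The guess that C6-C4 would be noticeably shorter than O8-C2 did not hold: C6-C4 is the longer contact.

For scale, the path ends with a C6-C4 distance of 1.44 Å at the product end of the path and an O8-C2 distance of 1.33 Å.

How far have the bonds come in electronic terms? Here by bond order is meant the Wiberg bond order in the IAO basis, by charge the IAO charge, at B3LYP-D3(BJ)/def2-SVP. The saddle point carries a C6-C4 bond order of 0.22 at the transition state and an O8-C2 bond order of 0.23. Among the bonds that the partners bring along, the same structure has a C6-N5 bond order of 2.13, an N5-O8 bond order of 1.42 and a C4-C2 bond order of 2.53. C6-C4 has covered 18% of the way to its product bond order, and O8-C2 has covered 19% of the way to its product bond order. At the transition state, O8-C2 and C6-C4 are about equally far along. Along the path the bonds change in one stage. The two forming bonds have made 19% of their change in bond order on average at the transition state.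

The blind forecast that the transition state would be early holds: this is an early transition state.

Next come the energies, and the convention goes down here once: unless the sentence names something else, read every energy as electronic energy at ωB97M-V/def2-TZVP on geometries from B3LYP-D3(BJ)/def2-SVP in the gas phase and every barrier as measured from the separated molecules.

Frontier orbitals of the separate molecules, for the record. Partner A has the HOMO of partner A at -6.5 eV at B3LYP-D3(BJ)/def2-SVP and the LUMO of partner A at -1.6 eV at B3LYP-D3(BJ)/def2-SVP. Partner B has the HOMO of partner B at -9.6 eV at B3LYP-D3(BJ)/def2-SVP and the LUMO of partner B at -1.3 eV at B3LYP-D3(BJ)/def2-SVP. Pairing them across the two molecules, the gap from the HOMO of partner B to the LUMO of partner A at B3LYP-D3(BJ)/def2-SVP, 8.0 eV, is larger than the gap from the HOMO of partner A to the LUMO of partner B at B3LYP-D3(BJ)/def2-SVP, 5.2 eV.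

Where does the charge sit at the saddle point? Partner A has given up 0.12 e of charge at the transition state, and partner B has taken up 0.12 e of charge at the transition state.

What does the whole step deliver, from the separate molecules to the ring? The calculation has a reaction energy of -88.5 kcal/mol between the separate, relaxed molecules of the two sides, in electronic energy at ωB97M-V/def2-TZVP//B3LYP-D3(BJ)/def2-SVP in the gas phase.

What does it cost to reach the saddle point? Start with the two bent molecules: the electronic distortion energy of partner A at B3LYP-D3(BJ)/def2-SVP in the gas phase, 14.7 kcal/mol, is larger than that of partner B, 8.8 kcal/mol. Set against that cost, the partners meet with an electronic interaction energy of -19.1 kcal/mol between the two distorted partners at the transition state at B3LYP-D3(BJ)/def2-SVP in the gas phase. The balance sheet closes neatly: the 14.7 kcal/mol of electronic energy to distort partner A, the 8.8 kcal/mol of electronic energy to distort partner B and the electronic interaction energy of -19.1 kcal/mol between them add up to the barrier of 4.4 kcal/mol in electronic energy above the separated molecules at B3LYP-D3(BJ)/def2-SVP in the gas phase.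

How high is the climb with the convention from above? The answer for this step is a 7.9 kcal/mol barrier above the separated molecules, in electronic energy at ωB97M-V/def2-TZVP//B3LYP-D3(BJ)/def2-SVP in the gas phase.

The blind forecast of 11.0 kcal/mol for the barrier in electronic energy above the separated molecules at ωB97M-V/def2-TZVP//B3LYP-D3(BJ)/def2-SVP in the gas phase proved 3.1 kcal/mol too high.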